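The question: in the step `O=c1o[cH:6][cH:8][cH:1][c:7]1C(F)(F)F.[CH:2]#[CH:3]>>O=C1O[C@H:6]2[CH:8]=[CH:1][C@:7]1(C(F)(F)F)[CH:2]=[CH:3]2`, how high is the barrier, how long are the forming bonds C7-C2 and C6-C3 at the transition state, and how far along the path does that transition state lie?

The forecaster pictured the ring as a four-carbon diene and the triple bond as the two-carbon component. As drawn, from left to right, this step is a Diels-Alder reaction of a 2-pyrone with an alkyne. Partner A is `O=c1o[cH:6][cH:8][cH:1][c:7]1C(F)(F)F`, which bears C1, C6, C7 and C8, and partner B is `[CH:2]#[CH:3]`, which bears C2 and C3.

The structures can be read as follows. The ring of partner A has six members. C6 is bonded to the ring oxygen, and C8 and C1 link it to C7, which bears the trifluoromethyl group and is joined to the carbonyl carbon. Two bonds must form, C7-C2 and C6-C3. The product is a bridged bicyclic lactone with C6 and C7 as its bridgeheads. Three bridges connect them: the ring oxygen with the carbonyl carbon, then C8 and C1, then C3 and C2. As drawn, C1-C8 and C2-C3 are double bonds in the product, and C7-C1 and C8-C6 are single bonds.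

The forecaster judged partner A to be a weak diene that would have to give up part of the character of its ring. The forecaster thought partner B a poor partner, with a short, stiff pi bond and no polarising substituent. It reasoned that the trifluoromethyl group and the lactone carbonyl would pull electron density out of the diene. The forecaster expected no strong charge-transfer stabilisation, since neither partner should be strongly polarised toward the other. It concluded that the step should be a hard climb.

The forecaster reasoned that the ring oxygen should raise the orbital coefficient at C6 and make it the more reactive terminus. It argued that C7 should react more reluctantly, since it carries the trifluoromethyl group and stands next to the carbonyl. The forecaster concluded that C6-C3 should be clearly shorter than C7-C2 at the transition state. The forecaster judged that the transition state should be central, since a poor partner and a hard climb should leave it neither very early nor very late.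

The calculation begins with the frontier orbitals. Partner A has the HOMO of partner A at -7.3 eV at B3LYP-D3(BJ)/def2-SVP and the LUMO of partner A at -2.5 eV at B3LYP-D3(BJ)/def2-SVP. Partner B has the HOMO of partner B at -8.0 eV at B3LYP-D3(BJ)/def2-SVP and the LUMO of partner B at 1.0 eV at B3LYP-D3(BJ)/def2-SVP. Setting each occupied orbital against the empty orbital of the other molecule, the gap from the HOMO of partner B to the LUMO of partner A at B3LYP-D3(BJ)/def2-SVP, 5.5 eV, is smaller than the gap from the HOMO of partner A to the LUMO of partner B at B3LYP-D3(BJ)/def2-SVP, 8.2 eV.

Next comes the energy of the step. Unless something else is named, an energy here is an electronic energy at ωB97M-V/def2-TZVP on geometries from B3LYP-D3(BJ)/def2-SVP in the gas phase, and a barrier is counted from the separated molecules. The path runs in one stage. The climb along that path comes to a 22.2 kcal/mol barrier in electronic energy above the separated molecules at ωB97M-V/def2-TZVP//B3LYP-D3(BJ)/def2-SVP in the gas phase. The blind forecast of 27.0 kcal/mol for the barrier in electronic energy above the separated molecules at ωB97M-V/def2-TZVP//B3LYP-D3(BJ)/def2-SVP in the gas phase came out 4.8 kcal/mol too high. For the step as a whole, the calculation arrives at a reaction energy in electronic energy between the separate, relaxed molecules of the two sides at ωB97M-V/def2-TZVP//B3LYP-D3(BJ)/def2-SVP in the gas phase that comes to -40.6 kcal/mol.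

Now the geometry of the saddle point. The optimised structure has a C6-C3 distance of 2.14 Å at the transition state. The forecast of 2.15 Å for C6-C3 came out 0.01 Å too long, which counts as a hit. The other new bond stands at a C7-C2 distance of 2.30 Å. The forecast of 2.38 Å for C7-C2 came out 0.08 Å too long, which counts as a hit. In the finished bicycle the computed values are a C6-C3 distance of 1.52 Å at the product end of the path and a C7-C2 distance of 1.53 Å.

What remains is the position of the transition state on the path, and bond orders speak to that. By bond order is meant the Wiberg bond order in the IAO basis, by charge the IAO charge, at B3LYP-D3(BJ)/def2-SVP. The two new bonds show C7-C2 with a bond order of 0.30 at the transition state and C6-C3 with a bond order of 0.38. Within the ring the computed values are C1-C8 with a bond order of 1.47, C7-C1 with a bond order of 1.37 and C8-C6 with a bond order of 1.35. The two carbons of partner B are linked by C2-C3 with a bond order of 2.52. C7-C2 has covered 31% of the way to its product bond order, and C6-C3 has covered 38% of the way to its product bond order. The two forming bonds have made 34% of their change in bond order on average. The blind forecast that the transition state would be central does not hold: this is an early transition state.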